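`Brc1ccc([C:1]2=[CH:6][CH2:7]O[CH2:3]2)cc1`

Read as drawn, the reactant carries a para-bromophenyl group on C1 of its ring, and the ring oxygen stands between C3 and C7: `Brc1ccc([C:1]2=[CH:6][CH2:7]O[CH2:3]2)cc1>>Brc1ccc(-[c:1]2[cH:6][cH:7]o[cH:3]2)cc1.[H][H]`. The step drawn here, read from left to right, is a loss of dihydrogen from a five-membered ring (a 1,4-elimination across the ring).

The reactant `Brc1ccc([C:1]2=[CH:6][CH2:7]O[CH2:3]2)cc1` is a dihydrofuran, a ring of five atoms, four carbons and one oxygen, with one drawn double bond, the one between C1 and C6. C1 bears the aryl group and no hydrogen; its neighbour C6 bears one hydrogen. C7 is bonded to C6 and to the oxygen, and it is a methylene carbon whose two hydrogens are H7 and one without a label. C3 is bonded to C1 and to the oxygen, and it is a methylene carbon as well, with H3 and one unnamed hydrogen. The two hydrogens that leave therefore stand on different carbons, one on each side of the ring oxygen. The bromine lies on the benzene ring, para to C1, and none of its bonds changes.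

Two bonds to hydrogen break, H7-C7 and C3-H3, and one new bond forms, H7-H3, which gives dihydrogen, `[H][H]`. No bond of the ring skeleton breaks. Within the ring, C7-C6 rises to a double bond, C1-C3 rises to a double bond, and C6-C1 drops to a single bond. What remains is the furan `Brc1ccc(-[c:1]2[cH:6][cH:7]o[cH:3]2)cc1`, in which C3 and C7 each now bear one hydrogen.

Barriers from the reactant at its lowest located minimum, in electronic energy, in the gas phase, on geometries optimised at B3LYP-D3(BJ)/def2-SVP. -1.2 kcal/mol: by so much this step's barrier moves from B3LYP/def2-SVP, 52.6 kcal/mol, to B3LYP-D3(BJ)/def2-SVP, 51.4 kcal/mol. Eight of ten of the 149 steps of its class computed alike show a move between -2.1 kcal/mol and -0.9 kcal/mol, with a median of -1.5 kcal/mol: this step lies inside that span. In eight of ten or more of these steps the class's median, added to the barrier at B3LYP/def2-SVP, gave the barrier at B3LYP-D3(BJ)/def2-SVP to within 0.6 kcal/mol: on a next step of the class computed alike allow for that much. Tried on this step: 51.1 kcal/mol expected, 51.4 kcal/mol found at B3LYP-D3(BJ)/def2-SVP: off by 0.3 kcal/mol, inside the allowance.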